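On seeing `CC(=O)[C:5]#[N+:6][N-:3]C.C[C:1](C)=[CH2:8]>>CC(=O)[C:5]1=[N:6][N:3](C)[C:1](C)(C)[CH2:8]1`, the forecaster reasoned that the acetyl group on C5 would lower the accepting orbital of the dipole and that the two methyl groups on C1 would raise the donor orbital of the alkene. The step drawn here, read from left to right, is a 1,3-dipolar cycloaddition of a nitrile imine to an alkene. Partner A is `C[N-:3][N+:6]#[C:5]C(C)=O`, which bears N3, C5 and N6, and partner B is `[CH2:8]=[C:1](C)C`, which bears C1 and C8. C5 carries the acetyl group and N3 carries a methyl group; C1 bears two methyl groups and C8 is a methylene end. Two bonds form, C5-C8 and N3-C1, and they close a five-membered ring.

The forecaster judged the pair electronically well matched. It reasoned that this match should ease the barrier and that organising two molecules into a cyclic arrangement should add to it. The forecaster argued that the C5-C8 interaction would be the electronically dominant one at the unsubstituted end of the alkene, so it expected that bond to be the further advanced at the transition state. N3-C1 should lag at the carbon that bears the two methyl groups. The forecaster assumed that the dipole would only be starting to bend. It concluded that both forming bonds would still be long and that the transition state should lie early.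

Now the calculation. Unless something else is named, barriers are counted from the complex of the two partners and given in free energy (harmonic, 1 M), in the gas phase, at ωB97M-V/def2-TZVP//B3LYP-D3(BJ)/def2-SVP. How high is the climb? The calculation gives the step an 11.9 kcal/mol barrier above the complex of the two partners, in free energy (harmonic, 1 M) at ωB97M-V/def2-TZVP//B3LYP-D3(BJ)/def2-SVP in the gas phase. The blind forecast of 19.0 kcal/mol for the barrier in free energy (harmonic, 1 M) above the complex of the two partners at ωB97M-V/def2-TZVP//B3LYP-D3(BJ)/def2-SVP in the gas phase was 7.1 kcal/mol too high. The whole path carries a -60.0 kcal/mol reaction energy between the minima at the two ends of the path, in free energy (harmonic, 1 M) at ωB97M-V/def2-TZVP//B3LYP-D3(BJ)/def2-SVP in the gas phase, and the path runs in one stage.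

What does it cost to deform the two partners at the saddle point? The electronic distortion energy of partner B at B3LYP-D3(BJ)/def2-SVP in the gas phase, 2.2 kcal/mol, is smaller than that of partner A, 12.0 kcal/mol. Against this cost stands an electronic interaction energy of -13.4 kcal/mol between the two distorted partners at the transition state at B3LYP-D3(BJ)/def2-SVP in the gas phase.

By bond order is meant the Wiberg bond order in the IAO basis, by charge the IAO charge, at B3LYP-D3(BJ)/def2-SVP. How much charge has moved between the partners? Partner A has taken up 0.12 e of charge at the transition state, and partner B has given up 0.12 e of charge at the transition state. The atoms at the reacting ends can be followed one by one. The path links C5 with a charge of -0.07 e at the reactant end of the path to C5 with a charge of -0.02 e at the transition state. On the same path, the partner atom goes from C8 with a charge of -0.33 e at the reactant end of the path to C8 with a charge of -0.31 e at the transition state. At the other forming bond, the path links N3 with a charge of -0.23 e at the reactant end of the path to N3 with a charge of -0.24 e at the transition state. Its partner atom goes from C1 with a charge of 0.05 e at the reactant end of the path to C1 with a charge of 0.09 e at the transition state.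

How long are the forming bonds at the saddle point? The optimised structure has C5-C8 measuring 2.22 Å. The forecast of 2.20 Å for C5-C8 was 0.02 Å too short, which counts as a hit. At the other forming bond, the same structure has N3-C1 measuring 2.89 Å. The forecast of 2.60 Å for N3-C1 was 0.29 Å too short. What do the two new bonds measure once the ring is closed? The cycloadduct has C5-C8 measuring 1.51 Å at the product end of the path and N3-C1 measuring 1.50 Å.

How far have the bonds come in electronic terms? The bond order of C5-C8 at the transition state, 0.25, is larger than that of N3-C1, 0.08. Inside the two partners, the transition state shows a bond order of 1.92 for C5-N6 at the transition state, a bond order of 1.69 for C8-C1 and a bond order of 1.53 for N3-N6. Measured against the whole path, C5-C8 has made 24% of its change in bond order, and N3-C1 has made 8% of its change in bond order. The two forming bonds have made 16% of their change in bond order on average, and the structure has a synchronicity of 0.52 at the transition state. The blind forecast that the transition state would be early holds: the saddle point is early.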